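`C=C/[CH:8]=[CH:7]\[CH:5]=[CH:4]/[CH2:3]c1cccc(C#N)c1>>C=C[CH2:8]/[CH:7]=[CH:5]\[CH:4]=[CH:3]\c1cccc(C#N)c1`

`C=C/[CH:8]=[CH:7]\[CH:5]=[CH:4]/[CH2:3]C1CCC1>>C=C[CH2:8]/[CH:7]=[CH:5]\[CH:4]=[CH:3]\C1CCC1`

Each of the two reactions drawn here, read from left to right, is a [1,5]-sigmatropic hydrogen shift.

A single group separates the two structures: the 3-cyanophenyl member carries a 3-cyanophenyl group at the position where the cyclobutyl member carries a cyclobutyl group, and the remaining atoms are drawn alike. Each reactant is an open chain of seven carbon atoms with three conjugated double bonds, and a methylene end at one terminus. The labelled carbons run along this chain in the sequence C3, C4, C5, C7, C8, and C8 bears a vinyl group. C3 is the one saturated carbon of the chain, and H3 is one of its two hydrogens.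

The bond changes are the same in the two reactions. H3-C3 breaks and H3-C8 forms. C3-C4 rises to a double bond, C5-C7 rises to a double bond, C4-C5 drops to a single bond and C7-C8 drops to a single bond.

The varied group stands directly on C3, an atom that loses a bond to H3. The cyclobutyl group is a saturated four-membered ring; the 3-cyanophenyl group is a six-membered benzene ring with a cyano group at the meta position to its point of attachment.

Each product is a conjugated diene running from C3 to C7, with the varied group on its doubly bonded end at C3. C8 is now a saturated carbon that links the diene to the vinyl group.

A gap is called only where it is larger than 1.0 kcal/mol; a barrier means, for both members, the height above the reactant at its lowest located minimum; the kind of energy and the level stay the same throughout: electronic energy, at B3LYP-D3(BJ)/def2-SVP; the geometries come from the gas phase for both media. The 3-cyanophenyl member's barrier stands at 36.0 kcal/mol and the cyclobutyl member's at 39.7 kcal/mol in the gas phase; between the two lies a gap of 3.7 kcal/mol, the 3-cyanophenyl member being the lower. For the 3-cyanophenyl member the barrier in a conductor-like polarizable continuum model of acetonitrile is 37.0 kcal/mol, for the cyclobutyl member it is 40.6 kcal/mol: the two lie 3.6 kcal/mol apart, and the 3-cyanophenyl member has the lower barrier. Set against the gas phase, the conductor-like model of acetonitrile moves the 3-cyanophenyl member's barrier by +1.0 kcal/mol and the cyclobutyl member's by +0.9 kcal/mol; the cyclobutyl member's barrier less the 3-cyanophenyl member's makes a gap of +3.7 kcal/mol before the change and of +3.6 kcal/mol after, a move of 0.1 kcal/mol. Across 243 counted pairs of 139 reactions in this class, barriers move by 0.6 kcal/mol in the median, gaps by 0.1 kcal/mol, each taken without its sign; in eight of ten pairs the gap moves by 0.4 kcal/mol at most; the order that is called in the gas phase, in 113 pairs, stands in the conductor-like model of acetonitrile in 105, is turned round in none and is too close to call in 8; the class's count takes in this pair too. Turning to a further pair of the class, the gap in the conductor-like model of acetonitrile is usually found within 0.4 kcal/mol of the gap in the gas phase; a single barrier is another matter: its median move, 0.6 kcal/mol, is at least twice the gap's, 0.1 kcal/mol; none of these numbers says how accurate the continuum model is. This pair's gap moves by 0.1 kcal/mol, within the allowance of 0.4 kcal/mol; the 3-cyanophenyl member has the lower barrier in the gas phase and in the conductor-like model of acetonitrile alike: the order holds.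

How often such an estimate holds was counted on some computed cases of the class; for further cases it may hold less often.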